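The two reactions are drawn as `CO[B:5](OC)[CH2:9][C:7]#[CH:6].CC(C)(F)[CH:4]=[O:8]>>CO[B:5](OC)[O:8][C@H:4](C(C)(C)F)[CH:6]=[C:7]=[CH2:9]` and `CO[B:5](OC)[CH2:9][C:7]#[CH:6].CC(C)(Br)[CH:4]=[O:8]>>CO[B:5](OC)[O:8][C@H:4](C(C)(C)Br)[CH:6]=[C:7]=[CH2:9]`.

One class holds both reactions shown: taken from left to right as drawn, either one is a propargylboration of an aldehyde, in which the far end of the triple bond takes the carbonyl carbon over a ring of six.

The single change between the two structures is one halogen atom: fluorine in the fluoro member, bromine in the bromo member. On the left-hand side of each reaction stand two separate molecules. One of them, identical in both members, is an alkyne with a terminal C6 joined by a triple bond to C7, and with the methylene carbon C9 linking C7 to the boron atom B5, which bears two methoxy groups. The other is an aldehyde whose carbonyl carbon C4, double-bonded to O8, is attached to a carbon bearing two methyl groups and the halogen. On the right-hand side of each reaction stands one molecule, a borate in which B5 carries O8 and C4 carries O8 and C6, with C6, C7 and C9 making up an allene. Two bonds form, C6-C4 and B5-O8, and one breaks, C9-B5. C7-C9 rises to a double bond, O8-C4 drops to a single bond, and C6-C7 is drawn double where the left-hand side has it triple. On both sides the halogen stands on the unlabelled carbon attached to C4, next to an atom whose bonds change.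

Reaction energies are ranked with their signs, the more negative being the lower, and not ranked at 1.0 kcal/mol or less apart; a reaction energy is, for both members, the difference between the separate, relaxed molecules of the two sides, left-hand side subtracted from right-hand side; the reaction energies compared are electronic ones, from the single level B3LYP-D3(BJ)/def2-SVP; the structures of reactants and products were optimised once, in the gas phase, and both media use them.

In the gas phase, -51.5 kcal/mol is computed as the reaction energy of the fluoro member, -49.1 kcal/mol as that of the bromo member; the fluoro member's reaction energy is the lower of the two, by 2.4 kcal/mol.

For the reaction energy in a conductor-like polarizable continuum model of acetonitrile the calculation returns -47.7 kcal/mol for the fluoro member and -44.9 kcal/mol for the bromo member: a difference of 2.8 kcal/mol, and the fluoro member lies lower.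

Subtracting the fluoro member's reaction energy from the bromo member's gives the energy of a formal exchange: the bromo member's reaction forwards, the fluoro member's backwards.

As the medium changes, the fluoro member's reaction energy shifts by +3.8 kcal/mol, the bromo member's by +4.2 kcal/mol; that takes the difference from +2.4 kcal/mol to +2.8 kcal/mol: a change of 0.4 kcal/mol.

Within the class (37 counted pairs from 41 reactions), the median sizes are 3.5 kcal/mol for the shift of a reaction energy and 0.4 kcal/mol for the change of a difference; in eight pairs out of ten the change stays at 0.8 kcal/mol or less; a lower member is named in the gas phase in 26 pairs; in the conductor-like model of acetonitrile that member stays lower in 26, gives way in none, and the call is too close in none; the pairs counted for the class include this pair.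

In the case of one more pair from this class, the difference in the gas phase is kept as the estimate in the conductor-like model of acetonitrile, with 0.8 kcal/mol either way covering eight cases out of ten; of the 26 ranked pairs the ranking survives in 26; for a single reaction energy the median shift is 3.5 kcal/mol: at least twice a difference's 0.4 kcal/mol; whether the continuum model is right in itself, these counts do not say.

For this pair the rule is off by 0.4 kcal/mol, a miss within the 0.8 kcal/mol that covers eight pairs in ten; and the fluoro member keeps the lower reaction energy from the gas phase to the conductor-like model of acetonitrile.

How often such an estimate holds was counted on some computed cases of the class; for further cases it may hold less often.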